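The bonds to make and break can be read straight off the drawing `O=[N+]([O-])c1cccc(/[CH:3]=[CH:8]/[CH2:1][N:2]=[N+:5]=[N-:7])c1>>O=[N+]([O-])c1cccc([C@H:3]([N:7]=[N+:5]=[N-:2])[CH:8]=[CH2:1])c1`: N7-C3 forms and N2-C1 breaks. As drawn, from left to right, this step is a [3,3]-sigmatropic shift of an allylic azide (Winstein rearrangement).

Walk along the chain atom by atom. In the reactant the azide hangs on C1, the methylene end of the three-carbon chain, and C3 is the alkene carbon attached to the ring that bears the nitro group. In the product C3 carries the azide and a hydrogen and is a stereocentre, while C8 and C1 make up a vinyl group. C8-C3 drops to a single bond and C1-C8 rises to a double bond. The azide has changed ends as well: N7, the terminal nitrogen of the reactant, is the atom bound to carbon in the product, and N2 is left as the terminal nitrogen. N5 stays in the middle. The aromatic ring and the nitro group take no part in the bond changes as drawn.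

The saddle point joining these two structures and the minima on both sides were optimised at B3LYP-D3(BJ)/def2-SVP. The same geometries then served for single points at PBE0-D3(BJ)/def2-SVP and at ωB97X-D/6-311+G(d,p). How high is the barrier at each of these levels? And what separates the two isomers in energy?

Barriers are counted from the reactant at its lowest located minimum; unless something else is named they are given in electronic energy, in the gas phase, at B3LYP-D3(BJ)/def2-SVP. In electronic energy in the gas phase, the change from B3LYP-D3(BJ)/def2-SVP to PBE0-D3(BJ)/def2-SVP//B3LYP-D3(BJ)/def2-SVP raises the barrier, counted from the reactant at its lowest located minimum, by 3.9 kcal/mol. For the other single-point level, in electronic energy in the gas phase, the change from B3LYP-D3(BJ)/def2-SVP to ωB97X-D/6-311+G(d,p)//B3LYP-D3(BJ)/def2-SVP raises the barrier, counted from the reactant at its lowest located minimum, by 3.4 kcal/mol. As for the height itself, the barrier in electronic energy above the reactant at its lowest located minimum in the gas phase, always with the saddle point and the minima on both sides as optimised at B3LYP-D3(BJ)/def2-SVP, comes to 25.8 kcal/mol at B3LYP-D3(BJ)/def2-SVP, 29.7 kcal/mol at PBE0-D3(BJ)/def2-SVP and 29.2 kcal/mol at ωB97X-D/6-311+G(d,p).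

Now the two ends of the step. Between the two isomers the calculation finds a reaction energy of 4.2 kcal/mol in electronic energy between the separate, relaxed molecules of the two sides at B3LYP-D3(BJ)/def2-SVP in the gas phase. Next to it stands a reaction energy of 4.2 kcal/mol in electronic energy between the separate, relaxed molecules of the two sides at PBE0-D3(BJ)/def2-SVP//B3LYP-D3(BJ)/def2-SVP in the gas phase. The third level of the set gives a reaction energy of 2.3 kcal/mol in electronic energy between the separate, relaxed molecules of the two sides at ωB97X-D/6-311+G(d,p)//B3LYP-D3(BJ)/def2-SVP in the gas phase.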